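What does the step `CC[CH:3]=[C:7]=O.CCO[CH:6]=[CH2:1]>>CCO[C@@H:6]1[C@H:3](CC)[C:7](=O)[CH2:1]1` do to its bonds, and what does the calculation give for it?

As drawn, from left to right, this step is a [2+2] cycloaddition of a ketene with an alkene to a cyclobutanone.

Two bonds have to be made: C3-C6 forms and C7-C1 forms. None has to be broken outright: C3-C7 drops to a single bond, and C1-C6 drops to a single bond. On the left stands the ketene `CC[CH:3]=[C:7]=O`, ethylketene. Its C7 carries the oxygen through a double bond and has no hydrogen; its C3 carries one hydrogen and an ethyl group. Beside it stands `CCO[CH:6]=[CH2:1]`, ethyl vinyl ether. Its C6 carries one hydrogen and the ethoxy group, and its C1 is a methylene end with two hydrogens. On the right stands one molecule, the cyclobutanone `CCO[C@@H:6]1[C@H:3](CC)[C:7](=O)[CH2:1]1`. Its four-carbon ring runs C6, C3, C7, C1. C7 is the ketone carbon, C3 bears the ethyl group and one hydrogen, C6 bears the ethoxy group and one hydrogen, and C1 bears two hydrogens. C3 and C6 are stereocentres in the drawing, each with the configuration that the product structure spells out.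

A reaction energy is the difference between the separate, relaxed molecules of the two sides; the geometries come from B3LYP-D3(BJ)/def2-SVP and stay the same at both levels; all energies are electronic energies in the gas phase.

This step's reaction energy reads -22.5 kcal/mol at M06-2X/def2-TZVP and -25.5 kcal/mol at ωB97M-V/def2-TZVP; the shift is -3.0 kcal/mol.

Over 85 counted steps of this class, shifts run from -3.6 kcal/mol to -2.5 kcal/mol in eight cases of ten, with a median of -2.9 kcal/mol; this step, one of those counted, lies inside that span.

On a further step of the class, take 2.9 kcal/mol off the value at M06-2X/def2-TZVP, and the result estimates that step's reaction energy at ωB97M-V/def2-TZVP; 0.7 kcal/mol is the margin, as far as that span reaches from the median; that margin is on the change of level alone.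

This step by the rule: -22.5 kcal/mol less 2.9 kcal/mol comes to -25.4 kcal/mol; the value computed at ωB97M-V/def2-TZVP is -25.5 kcal/mol, 0.1 kcal/mol away, inside the margin.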